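The ring of atoms in which the bonds change has six members at the saddle point, where the ketone carbonyl group lies s-cis to the forming carbon-carbon double bond, and the ring belongs to this reaction: `CC(=O)[C@H:2](C)[CH2:5][O:4][CH:9]=[O:1]>>CC(=O)[C:2](C)=[CH2:5].[O:4]=[CH:9][OH:1]`. As drawn, from left to right, this step is an ester pyrolysis (syn elimination of an acid from a carboxylic or carbonic ester).

The starting material, `CC(=O)[C@H:2](C)[CH2:5][O:4][CH:9]=[O:1]`, is the formate ester of a branched hydroxy ketone. Reading along the chain, a methyl ketone comes to C2, which is joined to the ketone carbonyl carbon. C2 is a stereocentre and carries four different things: the acetyl group, a methyl group, the hydrogen H2 and the methylene carbon C5. C5 bears two hydrogens and the ester oxygen O4. O4 is joined to the formyl carbon C9, and C9 carries one hydrogen and a double bond to the carbonyl oxygen O1. No atom is drawn with a formal charge, on either side of the arrow.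

The reacting atoms, in their order round the ring, are H2, C2, C5, O4, C9 and O1. The acetyl group, the methyl group on C2 and the hydrogen on C9 are drawn the same on both sides. Two bonds break, H2-C2 and C5-O4, and one bond forms, H2-O1, which carries the hydrogen from carbon over to the carbonyl oxygen of the ester. C2-C5 rises to a double bond. O4-C9 rises to a double bond, and C9-O1 drops to a single bond.

One molecule gives two. In `[CH2:5]=[C:2](C)C(C)=O` the new feature is the carbon-carbon double bond: C2 now bears the acetyl group, the methyl group and a methylene end, and the stereocentre is gone. The other product, `[O:4]=[CH:9][OH:1]`, is formic acid, with O4 as its carbonyl oxygen and the former H2 on O1.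

In this class one molecule passes through the saddle point; level, geometries and harmonic frequencies: B3LYP-D3(BJ)/def2-SVP; an ideal gas, 298.15 K, 1 atm; barriers count from the reactant at its lowest located minimum. From electronic to Gibbs free energy a barrier adds three changes: zero-point energy, thermal enthalpy, and entropy times minus the temperature. In electronic energy 41.7 kcal/mol, in free energy 37.7 kcal/mol: this reaction's correction comes to -4.0 kcal/mol. 208 reactions counted for the class: a median correction of -4.8 kcal/mol, four in five between -5.8 kcal/mol and -3.8 kcal/mol; here it lies inside that range. What to try on a further reaction of the class: take off 4.8 kcal/mol, allow a margin of 1.0 kcal/mol; at least four cases in five stayed inside that. Here: 36.9 kcal/mol with the median correction, 37.7 kcal/mol by the calculation: 0.8 kcal/mol apart, inside the margin.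

How often such an estimate holds was counted on some computed cases of the class; for further cases it may hold less often.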